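Which groups sit on the reacting atoms of `C[Se@@:6](=[O:3])[CH2:1]/[CH:9]=[CH:4]/c1ccccc1>>C[Se:6][O:3][C@@H:4](c1ccccc1)[CH:9]=[CH2:1]`? Se6 bears a methyl group and O3, and its third partner is C1, a methylene carbon. C1 is joined to C9, which bears one hydrogen. C4 bears one hydrogen and a phenyl group, and a double bond drawn trans joins C4 to C9. The step drawn here, read from left to right, is a [2,3]-sigmatropic rearrangement of an allylic sulfoxide or selenoxide (the Mislow-Evans type).

What is each molecule? The reactant is an open chain with Se6 as a stereocentre as drawn, and the phenyl group conjugated to the C4-C9 double bond. In the product, C4 is the stereocentre: it bears O3, the phenyl group, one hydrogen and a vinyl group made of C9 and C1. O3 links C4 to Se6, which bears the methyl group.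

Which bonds change between the labelled atoms? C4-O3 forms and C1-Se6 breaks in the same step. C4-C9 drops to a single bond, C9-C1 rises to a double bond, and Se6-O3 drops to a single bond.

What shape do the reacting atoms take at the saddle point? There, C1, C9, C4, O3 and Se6 form a ring of five atoms.

One level serves throughout, B3LYP-D3(BJ)/def2-SVP, and the energies are electronic; as its zero a barrier has the reactant at its lowest located minimum; a solvent model enters by single points alone, on the geometries optimised in the gas phase. For this step the calculation gives a barrier of 8.3 kcal/mol in the gas phase and of 11.6 kcal/mol in a conductor-like polarizable continuum model of acetonitrile: the change of medium shifts the barrier by +3.3 kcal/mol. Among the steps counted for the class, 157 in all, the median of the shifts is +2.8 kcal/mol, and +1.9 kcal/mol to +3.4 kcal/mol is the span of eight in ten; this step, itself counted, lies within that span. Turning to a further step of this class, the estimate of the barrier in the conductor-like model of acetonitrile is the value in the gas phase plus 2.8 kcal/mol; the margin that goes with the estimate is 0.9 kcal/mol, the farthest that the span runs from its median; such a margin leaves the continuum model's own error aside. This step's barrier by the rule is 8.3 kcal/mol plus 2.8 kcal/mol, which is 11.1 kcal/mol, while the conductor-like model of acetonitrile gives 11.6 kcal/mol, a distance of 0.5 kcal/mol, inside the margin; without the 2.8 kcal/mol of the rule the gap is 3.3 kcal/mol. This step's gas-phase barrier is better taken from ωB97M-V/def2-TZVP, which on the same geometries gives 16.3 kcal/mol.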